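What sits on or next to the reacting atoms in the reactant, `N#Cc1cccc(-c2ccc[n:2][c:8]2[N:4]=[N+:6]=[N-:9])c1`? C8 is a carbon of a pyridine ring, and it bears the azide chain through N4. N2 is the ring nitrogen bonded to C8, and it carries no substituent. The other ring neighbour of C8, a carbon with no label, bears an aryl group: a phenyl ring with a cyano group meta to the bond that joins the two rings. The azide chain runs N4, N6, N9, with a formal positive charge on N6 and a formal negative charge on the terminal N9.

What stands at the other end of the step? The product is `N#Cc1cccc(-c2ccc[n:2]3[c:8]2[n:4][n:6][n:9]3)c1`. As drawn, it carries no formal charges. Its core is a five-membered ring fused to a six-membered ring, and the five-membered ring holds four nitrogens and one carbon. The cyanophenyl group stays on the same ring carbon as in the reactant.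

As drawn, from left to right, this step is an azide-tetrazole ring closure.

Which bonds change? One bond forms: N2-N9, between the pyridine nitrogen and the terminal nitrogen of the azide chain. The atoms N2, C8, N4, N6 and N9 form a chain in the reactant, and this new bond joins its two ends, so a ring closes. No bond breaks as drawn. C8-N4, a single bond in the reactant as drawn, gains double-bond character in the product. N4-N6 and N6-N9 stand as double bonds in the reactant and as ring bonds in the product.

What stays as it was? One molecule goes to one molecule, with no partner from outside. N2 and C8 remain bonded to each other, and they become the two atoms shared by the fused rings. The phenyl ring and its cyano group hold no bond on the list of those that change.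

How far has N2-N9 come at the saddle point, and where does that stand among the steps of this class?

How far a bond has come means the share that it has made of its change in Wiberg bond order between the path's two ends; energies are electronic, at B3LYP-D3(BJ)/def2-SVP, in the gas phase, counted from the minimum at the reactant end of the path. The step has a barrier of 19.4 kcal/mol and a reaction energy of -1.0 kcal/mol. The saddle point in numbers: N2-N9 2.01 Å (bond order 0.42).

At the saddle point the forming bond has come 34% of its way; its class, 382 steps computed alike, has a median of 36%, with eight of ten from 23% to 39%: this step lies inside that span. Cut in two at their median reaction energy, +0.9 kcal/mol, these steps part so: the half with the lower reaction energies has its saddle points at a median of 25%, the other half at 38%: in this class the bonds have come less far at the saddle points of the steps with the lower reaction energies; this step is of the half with the lower reaction energies. Beside two other classes computed alike, from the most downhill on, each with its median reaction energy and the median of how far the bonds have come at its saddle points: a 1,3-dipolar cycloaddition of a nitrile imine to an alkene, 273 steps: -56.0 kcal/mol, 23%; a [2+2] cycloaddition of a ketene with an alkene to a cyclobutanone, 53 steps: -28.4 kcal/mol, 41%; this step's class, 382 steps: +0.9 kcal/mol, 36%. Eight of ten or more of the steps of this step's class keep within 13 points of its median; allow for as much on a next step of the class; less far the lower that next step's reaction energy. At the more reliable ωB97M-V/def2-TZVP the median reaction energy for this step's class would be about -5 kcal/mol in place of +0.9 kcal/mol, so over half of the steps counted for it are downhill, not uphill.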